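`COC(=O)[N-:5]/[N+:2](C)=[N:8]/C.C[CH:3]=[CH2:6]>>COC(=O)[N:5]1[N:2](C)[N:8](C)[CH2:6][C@@H:3]1C`

`CCOC(=O)[N-:5]/[N+:2](C)=[N:8]/C.C[CH:3]=[CH2:6]>>CCOC(=O)[N:5]1[N:2](C)[N:8](C)[CH2:6][C@@H:3]1C`

Taken from left to right as drawn, the one reaction is a 1,3-dipolar cycloaddition of an azimine to an alkene and so is the other.

Both reactions, the methoxycarbonyl member and the ethoxycarbonyl member, share one alkene and one chain of three nitrogens. On the left-hand side of each stand two separate molecules: the alkene, with its double bond between C3 and C6 and a methyl group on C3, and the azimine, an open chain N5, N2, N8 with a methyl group on N2 and another on N8. The drawing places a negative charge on N5, a positive charge on N2 and a double bond between N2 and N8. On the right-hand side of each stands one neutral molecule, a five-membered ring of N5, N2, N8, C6 and C3. Two bonds are new there: N8-C6 and N5-C3. N8-N2 drops to a single bond, C6-C3 drops to a single bond, and the two formal charges are gone. The group that is changed is the substituent on N5: a methoxycarbonyl group in the methoxycarbonyl member, an ethoxycarbonyl group in the ethoxycarbonyl member. On both sides it stands directly on N5, an atom whose bonds change. Its methyl or ethyl end sits on the ester oxygen, with that oxygen and the carbonyl carbon between it and N5.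

Reaction energies are ranked with their signs, the more negative being the lower, and not ranked at 1.0 kcal/mol or less apart; one definition serves both members: right-hand side less left-hand side, taken between the separate, relaxed molecules of the two sides; neither the kind of energy nor the level changes: each number is an electronic reaction energy at B3LYP-D3(BJ)/def2-SVP; the four numbers rest on the structures optimised in the gas phase.

The methoxycarbonyl member's reaction energy in the gas phase amounts to -41.7 kcal/mol, the ethoxycarbonyl member's to -48.2 kcal/mol; the ethoxycarbonyl member's reaction energy is the lower of the two, by 6.5 kcal/mol.

The methoxycarbonyl member has a reaction energy of -36.0 kcal/mol in a conductor-like polarizable continuum model of acetonitrile, the ethoxycarbonyl member one of -43.3 kcal/mol, so that the ethoxycarbonyl member lies 7.3 kcal/mol lower.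

The difference, the ethoxycarbonyl member's reaction energy less the methoxycarbonyl member's, is what a formal exchange would cost or give: the ethoxycarbonyl member's reaction forwards together with the methoxycarbonyl member's backwards.

Putting the conductor-like model of acetonitrile in place of the gas phase shifts the methoxycarbonyl member's reaction energy by +5.7 kcal/mol and the ethoxycarbonyl member's by +4.9 kcal/mol; the difference reads -6.5 kcal/mol in the gas phase and -7.3 kcal/mol in the conductor-like model of acetonitrile and so changes by 0.8 kcal/mol.

Within the class (289 counted pairs from 214 reactions), 1.0 kcal/mol is the median size of a difference's change, 6.1 kcal/mol that of a reaction energy's shift; in eight pairs out of ten the change is 1.7 kcal/mol or less; for the 224 pairs that can be ranked in the gas phase, the ranking in the conductor-like model of acetonitrile is the same in 193, reversed in 1 and too close to call in 30; that count includes this pair.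

If a further pair from the class is to be judged, take the difference as it stands in the gas phase and use that value in the conductor-like model of acetonitrile: eight pairs out of ten stay within 1.7 kcal/mol; the ranking is kept in 193 of 224 ranked pairs; the 1.0 kcal/mol of a difference compares with 6.1 kcal/mol for a reaction energy on its own: at least double; whether the continuum model is right in itself, these counts do not say.

The rule, applied to this pair, misses by 0.8 kcal/mol, within the 1.7 kcal/mol allowed; in the gas phase as in the conductor-like model of acetonitrile, the lower reaction energy belongs to the ethoxycarbonyl member.

How often such an estimate holds was counted on some computed cases of the class; for further cases it may hold less often.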